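What does this step do to its atoms, and how far does its barrier depend on the kind of calculation behind it?

Let us begin with the drawing: `C[CH:4]=[N+:2]=[N-:5].C[C:8](C)=[N:1]CC#N>>C[C@@H:4]1[N:2]=[N:5][N:1](CC#N)[C:8]1(C)C`. As drawn, from left to right, this step is a 1,3-dipolar cycloaddition of a diazo compound to an imine.

Look at what stands on the reacting atoms. In the diazo compound `C[CH:4]=[N+:2]=[N-:5]`, C4 carries a methyl group and one hydrogen and is double-bonded to N2, the central nitrogen with the formal plus charge. N5, at the end of the chain, has the formal minus charge and bears nothing else. In the imine `C[C:8](C)=[N:1]CC#N`, C8 carries two methyl groups and no hydrogen and is double-bonded to N1. N1 carries a cyanomethyl group, a methylene group that bears the cyano group. That cyano group takes no part in the bonds that change.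

Two bonds form: C4-C8 joins the two carbons, and N5-N1 joins the two end nitrogens. C4-N2 drops to a single bond, and C8-N1 drops to a single bond. N2-N5 is drawn as a double bond on both sides of the arrow. At the saddle point the reacting atoms C4, N2, N5, N1 and C8 form a ring of five atoms.

The product `C[C@@H:4]1[N:2]=[N:5][N:1](CC#N)[C:8]1(C)C` holds a new five-membered ring with three nitrogens in a row, and its one double bond is N2-N5. C4 now bears its methyl group, its hydrogen, N2 and C8, and is a stereocentre as drawn. C8 bears its two methyl groups, C4 and N1. N1 bears its cyanomethyl group, C8 and N5. The formal charges of the diazo group are gone.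

Gas phase, electronic energies, barriers from the separated molecules; the geometries come from B3LYP-D3(BJ)/def2-SVP. -1.5 kcal/mol: by so much this step's barrier moves from M06-2X/def2-TZVP, 17.7 kcal/mol, to ωB97M-V/def2-TZVP, 16.2 kcal/mol. Eight of ten of the 54 steps of its class computed alike show a move between -2.4 kcal/mol and -0.9 kcal/mol, with a median of -1.8 kcal/mol: this step lies inside that span. The barrier at M06-2X/def2-TZVP with the class's median added came within 0.9 kcal/mol of the barrier at ωB97M-V/def2-TZVP in eight of ten or more of these steps: allow for as much on a next step of the class. For this step too the sum came within the allowance: 15.9 kcal/mol, 0.3 kcal/mol from its barrier at ωB97M-V/def2-TZVP; with nothing added the two barriers lie 1.5 kcal/mol apart; this step is one of the 54 steps counted.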